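The question: for `[CH:7]#[N+:2][NH-:4].CCCC[C:9]#[CH:1]>>CCCC[c:9]1[cH:7][n:2][nH:4][cH:1]1`, how high is the barrier, how long are the two forming bonds at the transition state, and what does the saddle point look like?

The forecaster thought that a dipole with no substituent on either terminus would be small and exceptionally reactive. As drawn, from left to right, this step is a 1,3-dipolar cycloaddition of a nitrile imine to an alkyne.

The drawn structures fix what has to happen. The dipole runs from C7 through the positively charged N2 to the negatively charged N4, and each of the two end atoms carries one hydrogen. In the alkyne, C9 bears the butyl chain and C1 bears the terminal hydrogen. The two bonds that form are C7-C9 and N4-C1, and they close a five-membered ring. Three of its atoms come from the dipole and two come from the alkyne, so the ring runs C7, N2, N4, C1, C9 and the butyl chain stays on C9.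

The forecaster reasoned that an alkyl group would leave the triple bond fairly unpolarized. With modest orbital gaps and an unshielded dipole, an intrinsically low electronic barrier should result. The forecaster assumed that counting from the complex would spare much of the entropy cost, but the locking of the partners into the ring should still add to the climb. The forecaster judged that joining C7 to the butyl-bearing C9 was the less favoured pairing, which should push the barrier a little above that of the parent system.

The forecaster reasoned that the carbon end of the dipole was the more nucleophilic one, so C7-C9 should be the shorter of the two forming distances and N4-C1 the longer. The forecaster also reasoned that a strongly exergonic ring closure should give a transition state nearer the separate partners than the ring. Bond orders at that point were expected to be low, and the transition state should therefore be early.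

The energy comes next. Energies are given in free energy (low modes after Grimme, 1 atm) at ωB97M-V/def2-TZVP//B3LYP-D3(BJ)/def2-SVP in the gas phase and a barrier is counted from the complex of the two partners, unless something else is named. The calculation locates a saddle point with a single imaginary frequency of 402i cm-1. The path runs in one stage. The step faces a barrier of 16.6 kcal/mol at ωB97M-V/def2-TZVP//B3LYP-D3(BJ)/def2-SVP in the gas phase, in free energy (low modes after Grimme, 1 atm), above the complex of the two partners. The blind forecast of 14.0 kcal/mol for the barrier in free energy (low modes after Grimme, 1 atm) above the complex of the two partners at ωB97M-V/def2-TZVP//B3LYP-D3(BJ)/def2-SVP in the gas phase lies 2.6 kcal/mol under the calculated value. The ring closure as a whole comes to a reaction energy of -95.5 kcal/mol at ωB97M-V/def2-TZVP//B3LYP-D3(BJ)/def2-SVP in the gas phase, in free energy (low modes after Grimme, 1 atm), between the minima at the two ends of the path.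

Now the geometry of the saddle point. The optimised structure has C7-C9 at 2.30 Å at the transition state. The forecast of 2.20 Å for C7-C9 is 0.10 Å shorter than the calculated value and counts as a hit. For the nitrogen-carbon contact, the saddle point has N4-C1 at 2.42 Å. The forecast of 2.45 Å for N4-C1 is 0.03 Å longer than the calculated value and counts as a hit. In the closed ring the calculation has C7-C9 at 1.42 Å at the product end of the path and N4-C1 at 1.36 Å. Along the reaction coordinate, C7-C9 makes up 67% of the stretching of the two forming bonds in the imaginary mode, and N4-C1 makes up 33% of the stretching of the two forming bonds in the imaginary mode.

How far have the bonds come at the saddle point? By bond order is meant the Wiberg bond order in the IAO basis, by charge the IAO charge, at B3LYP-D3(BJ)/def2-SVP. The two new contacts carry a C7-C9 bond order of 0.24 at the transition state and an N4-C1 bond order of 0.21. Among the bonds already present in the partners, the saddle point has an N2-N4 bond order of 1.50, a C7-N2 bond order of 2.13 and a C9-C1 bond order of 2.62. C7-C9 has covered 18% of the way to its product bond order, and N4-C1 has covered 16% of the way to its product bond order. On average the two forming bonds stand at 17% of their change in bond order, and the structure has a synchronicity of 0.94 at the transition state. The blind forecast that the transition state would be early holds: the saddle point is early.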